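The bonds that have to change in `COC(=O)[N-:6][N+:8](C)=[CH2:2].[CH2:1]=[CH2:5]>>COC(=O)[N:6]1[N:8](C)[CH2:2][CH2:1][CH2:5]1`: C2-C1 and N6-C5 on one hand, C2-N8 and C1-C5 on the other. The step drawn here, read from left to right, is a 1,3-dipolar cycloaddition of an azomethine imine to an alkene. Two molecules stand on the left. The azomethine imine is `[CH2:2]=[N+:8](C)[N-:6]C(=O)OC`, a two-nitrogen unit with a methylene end, C2, double-bonded to N8. N8 bears a methyl group and a formal positive charge. N6 bears a methoxycarbonyl group, the ester end of the molecule, and a formal negative charge. The alkene is `[CH2:1]=[CH2:5]`, plain ethylene, C1 and C5 carrying hydrogens and nothing else. Its two carbons are alike as drawn, so the labels mark only which one ends up on C2 and which on N6. One molecule stands on the right: `COC(=O)[N:6]1[CH2:5][CH2:1][CH2:2][N:8]1C`, a five-membered ring with two nitrogens side by side and three methylene carbons. C2-C1 forms, tying the methylene end to ethylene. N6-C5 forms and closes the ring from the nitrogen side. C2-N8 drops to a single bond. C1-C5 drops to a single bond as well. N6 and N8 carry no formal charge on the right. A reaction energy here is the product side's energy less the reactant side's, taken between the separate, relaxed molecules of the two sides; the geometries, the harmonic frequencies and the energies all come from one level, B3LYP-D3(BJ)/def2-SVP in the gas phase; the class is one in which two molecules become one. This step has an electronic reaction energy of -51.7 kcal/mol; with zero-point energy it stands at -46.3 kcal/mol: a correction of +5.4 kcal/mol. The correction is a change in zero-point energy, the energy that every vibration keeps even at absolute zero: where two molecules join, part of their translation and rotation turns into new vibrations, which add to the product side's zero-point energy. Class aside, over 22,029 computed steps in which two molecules become one, none larger than 28 non-hydrogen atoms, around a median of +4.5 kcal/mol, four in five of the corrections lie from +3.4 kcal/mol to +5.6 kcal/mol; without a class to go by, the estimate is the electronic reaction energy plus 4.5 kcal/mol, give or take 1.1 kcal/mol. That margin comes from the classes counted, most of them cycloadditions, and holds less often outside them. +4.7 kcal/mol is the median correction of 238 counted steps of this one class; four in five of them lie from +4.3 kcal/mol to +5.1 kcal/mol; the step told here stands over that range. To estimate the reaction energy with zero-point energy of a further step of this class, add 4.7 kcal/mol to its electronic reaction energy and allow 0.4 kcal/mol (how far that range reaches from its median); what the margin covers is the correction's spread, not the error of a reaction energy. This step by the coarser rule: -47.2 kcal/mol, against -46.3 kcal/mol from the calculation, a gap of 0.9 kcal/mol, inside that rule's margin of 1.1 kcal/mol. By the class's rule the estimate is -51.7 kcal/mol plus 4.7 kcal/mol, or -47.0 kcal/mol: a gap of 0.7 kcal/mol to the computed -46.3 kcal/mol, outside that rule's margin of 0.4 kcal/mol; on this step the class's rule is the closer of the two.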